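`C/[N:7]=[N+:6](\C)[N-:9]c1ccccc1.FC(F)(F)[C:3]#[CH:1]>>C[N:7]1[N:6](C)[N:9](c2ccccc2)[CH:1]=[C:3]1C(F)(F)F`

`C/[N:7]=[N+:6](\C)[N-:9]c1ccccc1.CS[C:3]#[CH:1]>>CS[C:3]1=[CH:1][N:9](c2ccccc2)[N:6](C)[N:7]1C`

Read from left to right, both reactions drawn here are of one class: each is a 1,3-dipolar cycloaddition of an azimine to an alkyne.

The single change between the two reactions stands on C3 of the alkyne: the trifluoromethyl member carries a trifluoromethyl group there, joined through its carbon atom, and the methylthio member carries a methylthio group, joined through its sulfur atom. The other partner is the same azimine in each member, an open chain of three nitrogen atoms, N7, N6 and N9. N7 bears a methyl group and is doubly bonded to N6. N6 bears a second methyl group and a formal positive charge, and N9 bears a phenyl group and a formal negative charge. In the alkyne, C3 is triply bonded to C1, which bears a hydrogen atom. In both members two bonds form, N7-C3 and N9-C1, and no bond breaks outright. N7-N6 drops to a single bond, and C3-C1, triple in the alkyne, is a double bond in the product. The changed group therefore stands directly on a reacting atom: C3 is the atom that receives the new bond to N7. Each product is a neutral ring of five atoms, N7, N6, N9, C1 and C3, with methyl groups on N7 and N6, the phenyl group on N9, and the trifluoromethyl or methylthio group on C3.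

Both kinds of energy are computed on one set of geometries, optimised at B3LYP-D3(BJ)/def2-SVP, with the harmonic frequencies from there; two barriers that lie 1.0 kcal/mol or less apart count as too close to call; the level and the medium stay the same throughout: B3LYP-D3(BJ)/def2-SVP, in the gas phase; the two barriers have the same kind of zero: the separated molecules; the free energies are for 298.15 K, each molecule taken as an ideal gas at 1 atm; the free energy, unlike the electronic energy, counts that two separate molecules give up free motion to reach one saddle point.

The trifluoromethyl member's barrier stands at 6.7 kcal/mol and the methylthio member's at 12.4 kcal/mol in electronic energy; between the two lies a gap of 5.7 kcal/mol, the trifluoromethyl member being the lower.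

In free energy the barrier is 19.9 kcal/mol for the trifluoromethyl member and 25.9 kcal/mol for the methylthio member; the trifluoromethyl member's is the lower by 6.0 kcal/mol.

The change from electronic energy to free energy moves the trifluoromethyl member's barrier by +13.2 kcal/mol and the methylthio member's by +13.5 kcal/mol; the methylthio member's barrier less the trifluoromethyl member's makes a gap of +5.7 kcal/mol before the change and of +6.0 kcal/mol after, a move of 0.3 kcal/mol.

With 532 pairs of 359 reactions of this class counted, 13.1 kcal/mol is the median size of a barrier's move and 0.5 kcal/mol that of a gap's; eight of ten gaps move by 1.0 kcal/mol or less; of the 355 pairs whose gap is called in electronic energy, the order in free energy is the same in 315, the reverse in 1 and too close to call in 39; the count takes in this pair too.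

When a further pair of the class is taken up, the gap in free energy is usually found within 1.0 kcal/mol of the gap in electronic energy; against a gap's 0.5 kcal/mol, a barrier's own median move is 13.1 kcal/mol: twice as much or more; these numbers are on the change of the kind of energy alone, not on how true the harmonic treatment is.

With 0.3 kcal/mol, the move of this pair's gap lies within the allowance of 1.0 kcal/mol; the order of the two holds, with the trifluoromethyl member the lower in electronic energy as in free energy.

How often such an estimate holds was counted on some computed cases of the class; for further cases it may hold less often.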